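`CC(=O)/[CH:4]=[N+:1](\C)[CH2-:5].CO[C:9](C)=[CH2:3]`

Two bonds have to be made, C4-C9 and C5-C3, and none is drawn as breaking: `CC(=O)/[CH:4]=[N+:1](\C)[CH2-:5].CO[C:9](C)=[CH2:3]>>CO[C@@:9]1(C)[C@@H:4](C(C)=O)[N:1](C)[CH2:5][CH2:3]1`.

The step drawn here, read from left to right, is a 1,3-dipolar cycloaddition of an azomethine ylide to an alkene.

The ylide is an open chain of three atoms, C4, N1 and C5. C4 carries one hydrogen and an acetyl group, and it is double-bonded to N1. N1 carries a methyl group and the formal positive charge. C5 is a methylene end with the formal negative charge. In the alkene, a methylene end, C3, is double-bonded to C9, and C9 carries a methoxy group and a methyl group. C9-C3 drops to a single bond, and so does C4-N1. The product is a five-membered ring of N1, C4, C9, C3 and C5, with both formal charges gone and N1 a neutral nitrogen. C9 and C4 are stereocentres in the product as drawn: C9 holds the methoxy group and the methyl group, and C4 holds the acetyl group and its hydrogen. The transition state is exo, with the methyl group on the alkene as the reference group, and s-cis at the carbonyl group on C4.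

The zero of every barrier is the separated molecules; every barrier here is an electronic energy at B3LYP-D3(BJ)/def2-SVP; a solvent model enters by single points alone, on the geometries optimised in the gas phase. The barrier of this step is 4.8 kcal/mol in the gas phase, 6.4 kcal/mol in a conductor-like polarizable continuum model of acetonitrile, and the shift is +1.6 kcal/mol. Among the steps counted for the class, 168 in all, the same change of medium shifts the barrier by +2.4 kcal/mol in the median, and by +1.6 kcal/mol to +3.5 kcal/mol in eight of ten; this step is not one of the counted; it lies at the lower edge of that span. Should a further step of the class come up, the class's rule gives that step's barrier in the conductor-like model of acetonitrile as the one in the gas phase plus 2.4 kcal/mol, the margin being 1.1 kcal/mol, the span's greatest distance from the median; the margin is as wide as the shift scatters in the class and says nothing of a model's accuracy. On the present step 4.8 kcal/mol plus 2.4 kcal/mol comes out at 7.2 kcal/mol, beside 6.4 kcal/mol computed in the conductor-like model of acetonitrile, so that 0.8 kcal/mol lies between the two, inside the margin; with nothing added the gap would be 1.6 kcal/mol.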